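Question: how high is the barrier of the step `C[C:9](=O)[N:7](C)/[C:1](C)=[N:8]/c1ccco1>>C[C:9](=O)[N:8](c1ccco1)/[C:1](C)=[N:7]/C`, and what does its transition state look like?

The forecaster saw the structures, the bonds that change, the level of theory and the medium; it saw no number of the calculation. The step drawn here, read from left to right, is a 1,3-shift of an acyl group between the two nitrogens of an amidine. In the reactant the acetyl carbon C9 is bonded to N7, which also bears a methyl group and is joined to C1. C1 carries a methyl group of its own and a double bond to N8, and N8 bears a furyl ring. In the product C9 is bonded to N8. C9-N8 forms and C9-N7 breaks, N7-C1 rises to a double bond and C1-N8 drops to a single bond.

The forecaster reasoned that the shift would have to pass through a cyclic arrangement of C9, N7, C1 and N8. It expected a real cost from so small a cycle, and it expected help from the electrophilic carbonyl. It reasoned that the amidine would keep its delocalization during the transfer. The forecaster reasoned that the methyl group would leave N7 the richer nitrogen and a strong amide partner. It reasoned that the furyl ring would make N8 a weaker nucleophile and a poorer amide partner. It expected the product to be a bit less stable than the reactant, and it expected this to raise the barrier a little. The forecaster argued that the cycle would force both partial bonds to comparable lengths. It concluded that the transition state should be central, with the forming C9-N8 a touch shorter than the breaking C9-N7.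

Now the height of the step: barriers are counted from the reactant at its lowest located minimum; unless something else is named they are given in electronic energy, in the gas phase, at ωB97M-V/def2-TZVP//B3LYP-D3(BJ)/def2-SVP. The calculation arrives at a 31.3 kcal/mol barrier in electronic energy above the reactant at its lowest located minimum at ωB97M-V/def2-TZVP//B3LYP-D3(BJ)/def2-SVP in the gas phase. The blind forecast of 28.0 kcal/mol for the barrier in electronic energy above the reactant at its lowest located minimum at ωB97M-V/def2-TZVP//B3LYP-D3(BJ)/def2-SVP in the gas phase was 3.3 kcal/mol too low.

The structure at the top of that barrier has a single imaginary frequency of 291i cm-1. Of the stretching of the two forming and breaking bonds in the imaginary mode, C9-N7 makes up 64%. The breaking bond starts from a C9-N7 distance of 1.41 Å at the reactant end of the path, and the optimised saddle point has a C9-N7 distance of 1.82 Å at the transition state. The forecast of 1.82 Å for C9-N7 was exactly right, which counts as a hit. The forming bond ends at a C9-N8 distance of 1.41 Å at the product end of the path, and the saddle point has a C9-N8 distance of 1.73 Å at the transition state. The forecast of 1.78 Å for C9-N8 was 0.05 Å too long, which counts as a hit.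

Bond orders are Wiberg bond orders in the IAO basis and charges are IAO charges, at B3LYP-D3(BJ)/def2-SVP. Around C9 the calculation has C9-N8 with a bond order of 0.57 at the transition state and C9-N7 with a bond order of 0.49. Within the amidine unit stand N7-C1 with a bond order of 1.53 and C1-N8 with a bond order of 1.28. The acetyl carbon goes from a charge of 0.43 e on C9 at the reactant end of the path to a charge of 0.46 e on C9 at the transition state. At the departing nitrogen the pair is a charge of -0.17 e on N7 at the reactant end of the path and a charge of -0.23 e on N7 at the transition state. At the receiving nitrogen the pair is a charge of -0.31 e on N8 at the reactant end of the path and a charge of -0.25 e on N8 at the transition state.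

Turning to how far the step has come, C9-N8 has made 51% of its change in bond order, and C9-N7 has made 57% of its change in bond order. The two forming and breaking bonds have made 54% of their change in bond order on average, with a synchronicity of 0.94 at the transition state. The blind forecast that the transition state would be central holds: the transition state is central.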